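What has to be made and what has to be broken in `Br[C:6]([CH:8]=[CH2:7])=[CH2:9].C[C:2](C1CC1)=[S:5]>>C[C@:2]1(C2CC2)[CH2:7][CH:8]=[C:6](Br)[CH2:9][S:5]1`? Two bonds form, C7-C2 and C9-S5. No bond breaks outright: C2-S5 drops to a single bond, C7-C8 and C6-C9 each drop to a single bond, and C8-C6 rises to a double bond. C6 carries the bromine, and C2 carries the methyl and cyclopropyl groups. The atoms C2, C7, C8, C6, C9 and S5 make up the six-membered ring of the product.

The step drawn here, read from left to right, is a hetero-Diels-Alder reaction of a diene with a thiocarbonyl compound.

Which structure is under examination? At the saddle point the reacting atoms form a ring of six atoms, and the transition state is endo, with cyclopropyl as the reference group. This saddle point and the minima on both sides were optimised at B3LYP-D3(BJ)/def2-SVP, and every other level named below is a single point on those geometries. That leaves two open questions. How much does the barrier depend on the level chosen, and does the reaction energy depend on it to the same extent? Here the level is B3LYP-D3(BJ)/def2-SVP in the gas phase, energies are told in electronic energy and a barrier is measured from the separated molecules, save where something else is named.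

Take the shifts before any barrier. One level keeps the functional of the geometry's own level and changes only the basis set. What does that change do?
Going from B3LYP-D3(BJ)/def2-SVP to B3LYP-D3(BJ)/def2-TZVP//B3LYP-D3(BJ)/def2-SVP, in electronic energy in the gas phase, raises the barrier, counted from the separated molecules, by 3.6 kcal/mol.
Now hold that basis set and replace the functional. What has to be known is the size and the sign of the shift.
Going from B3LYP-D3(BJ)/def2-SVP to PBE0-D3(BJ)/def2-TZVP//B3LYP-D3(BJ)/def2-SVP, in electronic energy in the gas phase, raises the barrier, counted from the separated molecules, by 1.6 kcal/mol.
A third functional on the same basis set needs the same check.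
Going from B3LYP-D3(BJ)/def2-SVP to ωB97X-D/def2-TZVP//B3LYP-D3(BJ)/def2-SVP, in electronic energy in the gas phase, raises the barrier, counted from the separated molecules, by 8.1 kcal/mol.
A fourth functional on that basis set comes next.
Going from B3LYP-D3(BJ)/def2-SVP to ωB97M-V/def2-TZVP//B3LYP-D3(BJ)/def2-SVP, in electronic energy in the gas phase, raises the barrier, counted from the separated molecules, by 6.6 kcal/mol.
One level remains, and its basis set differs from that of the other four.
Going from B3LYP-D3(BJ)/def2-SVP to M06-2X/6-31G(d)//B3LYP-D3(BJ)/def2-SVP, in electronic energy in the gas phase, raises the barrier, counted from the separated molecules, by 3.3 kcal/mol.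

A shift says nothing until its starting point is known, so what are the barriers themselves? The geometry's own level has a barrier of 8.7 kcal/mol above the separated molecules, in electronic energy at B3LYP-D3(BJ)/def2-SVP in the gas phase. Next in the same order stands a barrier of 12.3 kcal/mol above the separated molecules, in electronic energy at B3LYP-D3(BJ)/def2-TZVP//B3LYP-D3(BJ)/def2-SVP in the gas phase. After it comes a barrier of 10.3 kcal/mol above the separated molecules, in electronic energy at PBE0-D3(BJ)/def2-TZVP//B3LYP-D3(BJ)/def2-SVP in the gas phase. The third functional on that basis set brings a barrier of 16.8 kcal/mol above the separated molecules, in electronic energy at ωB97X-D/def2-TZVP//B3LYP-D3(BJ)/def2-SVP in the gas phase. The fourth brings a barrier of 15.3 kcal/mol above the separated molecules, in electronic energy at ωB97M-V/def2-TZVP//B3LYP-D3(BJ)/def2-SVP in the gas phase. The remaining level has a barrier of 12.0 kcal/mol above the separated molecules, in electronic energy at M06-2X/6-31G(d)//B3LYP-D3(BJ)/def2-SVP in the gas phase.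

The other end of the path needs the same scrutiny: what separates the product from the two reactants at each level? The geometry's own level has a reaction energy of -34.1 kcal/mol between the separate, relaxed molecules of the two sides, in electronic energy at B3LYP-D3(BJ)/def2-SVP in the gas phase. Next stands a reaction energy of -28.5 kcal/mol between the separate, relaxed molecules of the two sides, in electronic energy at B3LYP-D3(BJ)/def2-TZVP//B3LYP-D3(BJ)/def2-SVP in the gas phase. After it comes a reaction energy of -39.1 kcal/mol between the separate, relaxed molecules of the two sides, in electronic energy at PBE0-D3(BJ)/def2-TZVP//B3LYP-D3(BJ)/def2-SVP in the gas phase. The third functional brings a reaction energy of -35.2 kcal/mol between the separate, relaxed molecules of the two sides, in electronic energy at ωB97X-D/def2-TZVP//B3LYP-D3(BJ)/def2-SVP in the gas phase. The fourth brings a reaction energy of -36.7 kcal/mol between the separate, relaxed molecules of the two sides, in electronic energy at ωB97M-V/def2-TZVP//B3LYP-D3(BJ)/def2-SVP in the gas phase. The remaining level has a reaction energy of -38.9 kcal/mol between the separate, relaxed molecules of the two sides, in electronic energy at M06-2X/6-31G(d)//B3LYP-D3(BJ)/def2-SVP in the gas phase.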